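The question is how high the barrier of `c1ccc(S[C:7]([CH:1]=[CH2:2])=[CH2:6])cc1.FC(F)[CH:8]=[O:4]>>FC(F)[C@@H:8]1[CH2:6][C:7](Sc2ccccc2)=[CH:1][CH2:2][O:4]1` stands and what its transition state looks like. The forecaster saw the structures, the bonds that change, the level and the medium. It saw no number of the calculation. The step drawn here, read from left to right, is a hetero-Diels-Alder reaction of a diene with a heterodienophile. Partner A is `[CH2:2]=[CH:1][C:7](=[CH2:6])Sc1ccccc1`, which bears C1, C2, C6 and C7, and partner B is `[O:4]=[CH:8]C(F)F`, which bears O4 and C8.

Read from the drawing, the phenylthio group stands on C7 and the difluoromethyl group stands on C8. C6 and C2 are the two ends of the diene, and C8 and O4 are the two atoms of the carbonyl group. C6-C8 and C2-O4 form, so a six-membered ring closes. Within that ring C7-C1 rises to a double bond, while C6-C7, C1-C2 and C8-O4 each drop to a single bond.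

The forecaster reasoned that the phenylthio group would push electron density onto C6. It reasoned that the difluoromethyl group would pull density from C8 and make it the electrophilic end of the aldehyde. The forecaster expected C6 to attack C8 as the matched pairing. It expected C2-O4 to lag because the oxygen lone pair would meet the less activated end of the diene. The forecaster expected a fairly short C6-C8 distance and a long C2-O4 distance at the transition state. The forecaster guessed a barrier for an uncatalysed step between an activated diene and an electron-poor aldehyde. The forecaster reasoned that one advanced bond and one lagging bond would give an intermediate overall degree of bond formation. It concluded that the transition state would be central.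

In the calculation the saddle point carries a single imaginary frequency of 499i cm-1. The path runs in one stage. The reacting atoms form a ring of six atoms, and the shape is endo. The new carbon-carbon contact comes with C6-C8 measuring 1.96 Å at the transition state. The forecast of 2.05 Å for C6-C8 came out 0.09 Å too long, which counts as a hit. At the oxygen end the optimised structure has C2-O4 measuring 2.21 Å. The forecast of 2.45 Å for C2-O4 came out 0.24 Å too long. The closed ring carries C6-C8 measuring 1.53 Å at the product end of the path and C2-O4 measuring 1.41 Å.

How far have the bonds come at the saddle point? Charges are IAO charges and bond orders are Wiberg bond orders in the IAO basis, at B3LYP-D3(BJ)/def2-SVP. The two new contacts show C6-C8 with a bond order of 0.50 at the transition state and C2-O4 with a bond order of 0.25. Inside the old diene the structure has C7-C1 with a bond order of 1.31 and C6-C7 with a bond order of 1.35, next to C1-C2 with a bond order of 1.59. The carbonyl group of the aldehyde stands at C8-O4 with a bond order of 1.46. C6-C8 has made 50% of its change in bond order, and C2-O4 has made 25% of its change in bond order. The two forming bonds have made 38% of their change in bond order on average. The pair of forming bonds comes with a synchronicity of 0.67 at the transition state. The blind forecast that the transition state would be central does not hold: the transition state is early.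

On the orbitals of the two molecules, the gap from the HOMO of partner B to the LUMO of partner A at B3LYP-D3(BJ)/def2-SVP, 6.9 eV, is larger than the gap from the HOMO of partner A to the LUMO of partner B at B3LYP-D3(BJ)/def2-SVP, 4.0 eV.

What remains is the energy. Unless something else is named, an energy here is an electronic energy at ωB97M-V/def2-TZVP on geometries from B3LYP-D3(BJ)/def2-SVP in the gas phase and a barrier is counted from the separated molecules. The step as a whole comes with a -35.7 kcal/mol reaction energy at ωB97M-V/def2-TZVP//B3LYP-D3(BJ)/def2-SVP in the gas phase, in electronic energy, between the separate, relaxed molecules of the two sides. And how high is the climb to the saddle point? Level after level on the same structures (the saddle point and the minima on both sides, from B3LYP-D3(BJ)/def2-SVP), the barrier in electronic energy above the separated molecules in the gas phase reads 8.1 kcal/mol at B3LYP-D3(BJ)/def2-SVP, 14.7 kcal/mol at B3LYP/6-31G(d), 13.4 kcal/mol at M06-2X/6-311+G(d,p), 16.1 kcal/mol at ωB97X-D/def2-TZVP and 15.1 kcal/mol at ωB97M-V/def2-TZVP. The blind forecast of 21.0 kcal/mol for the barrier in electronic energy above the separated molecules at ωB97M-V/def2-TZVP//B3LYP-D3(BJ)/def2-SVP in the gas phase came out 5.9 kcal/mol too high.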